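Take the drawing as the one thing given so far: `CC/[CH:3]=[N+:9](/C)[O-:6].[CH2:1]=[CH2:2]>>CC[C@H:3]1[N:9](C)[O:6][CH2:2][CH2:1]1`. On the left, C3 carries an ethyl group and one hydrogen, and it is double-bonded to N9. N9 bears a methyl group and a formal positive charge. It is also joined to O6, which bears the formal negative charge and no other group. The second partner is ethylene: C1 and C2 are two methylene ends, each with two hydrogens and no substituent.

The step drawn here, read from left to right, is a 1,3-dipolar cycloaddition of a nitrone to an alkene.

Compare the two sides of the drawing, atom by atom. The chain C3, N9, O6 offers two ends, and ethylene offers two ends: C3 takes C1, and O6 takes C2. Two bonds form, C3-C1 and O6-C2. C3-N9 drops to a single bond, and C1-C2 drops to a single bond as well. The ethyl group stays on C3, which is drawn as a stereocentre on the right, and the methyl group stays on N9. The molecule on the right is a saturated ring of five atoms, with one nitrogen and one oxygen among them, and it carries no formal charges.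

That much anyone can check with a pencil. The drawing carries no energy and no distance; those have to come from the calculation, whose terms need stating. Here the level is B3LYP-D3(BJ)/def2-SVP in the gas phase, energies are told in electronic energy and a barrier is measured from the complex of the two partners, save where something else is named. Further, by bond order is meant the Wiberg bond order in the IAO basis. Along the path the bonds change in one stage.

Take C3 and C1, then O6 and C2: how far apart do they stand, and at what energy, near the start of the stretch?

1% of the way along the stretch of the path in which the bonds change, the electronic energy at B3LYP-D3(BJ)/def2-SVP in the gas phase lies 4.3 kcal/mol above the complex of the two partners; C3-C1 measures 2.77 Å (bond order 0.05), O6-C2 measures 2.63 Å (0.06).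

What do the same two pairs of atoms show at the next point worth checking?

51% of the way along that stretch, the energy lies at 14.4 kcal/mol; C3-C1 measures 2.15 Å (bond order 0.40), O6-C2 measures 2.15 Å (0.35). The path goes on beyond the point at 51% of that stretch: the energy there is still 38.5 kcal/mol above the minimum at the product end of the path. The calculation gives a -24.1 kcal/mol reaction energy in electronic energy between the minima at the two ends of the path at B3LYP-D3(BJ)/def2-SVP in the gas phase.

How high is the barrier, then, at each of the two levels in play?

The profile along this path has a 14.4 kcal/mol barrier in electronic energy above the complex of the two partners at B3LYP-D3(BJ)/def2-SVP in the gas phase. Beside it stands a 17.4 kcal/mol barrier in electronic energy above the complex of the two partners at ωB97M-V/def2-TZVP//B3LYP-D3(BJ)/def2-SVP in the gas phase.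

And where does the transition state lie?

At the transition state the two forming bonds stand, on average, at 39% of their change in bond order; under 40% counts as early and over 60% as late, so it is early; the per cent of the stretch measures something else, the place on the way.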